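`C[Si](C)(C)[C@H:7]1[C:4](=O)[CH:1]=[C:8]1c1ccoc1`

Notes to self, cyclobutenone opening. C7 carries the trimethylsilyl group and one hydrogen, and it is bonded to the carbonyl carbon C4. C8 carries the furyl group and is double-bonded to C1, which holds one hydrogen and links back to C4. C7 and C8 are joined as well. The reactant is a four-membered ring.

The step as drawn: `C[Si](C)(C)[C@H:7]1[C:4](=O)[CH:1]=[C:8]1c1ccoc1>>C[Si](C)(C)/[CH:7]=[C:8](/c1ccoc1)[CH:1]=[C:4]=O`. Reading across the arrow, C4-C7 breaks and C1-C8 drops to a single bond. C8-C7 rises to a double bond, and C4-C1 rises to a double bond too. C4 keeps its oxygen and becomes the ketene carbon. The step drawn here, read from left to right, is an electrocyclic ring opening of a cyclobutenone to a vinylketene.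

What would one expect from the structures alone? The forecaster mistakenly reasoned that the silyl group on C7 would rotate outward during the opening; in the step as drawn it rotates inward, ending cis to the ketene group. The forecaster expected the supposed outward rotation to bring the barrier below that of the bare ring. The forecaster thought that the furyl group on C8 would conjugate with the open form and stabilise it. The forecaster argued that opening the ring plus this new conjugation would outweigh the cost of the ketene. The product was expected to lie below the reactant.

Two questions, then: how high is the climb, and where does it end? For everything below, the level is ωB97M-V/def2-TZVP//B3LYP-D3(BJ)/def2-SVP in the gas phase and the energies are given in electronic energy, unless something else is named; a barrier is counted from the reactant at its lowest located minimum. The calculation gives a barrier in electronic energy above the reactant at its lowest located minimum at ωB97M-V/def2-TZVP//B3LYP-D3(BJ)/def2-SVP in the gas phase that comes to 24.4 kcal/mol. The blind forecast of 26.0 kcal/mol for the barrier in electronic energy above the reactant at its lowest located minimum at ωB97M-V/def2-TZVP//B3LYP-D3(BJ)/def2-SVP in the gas phase came out 1.6 kcal/mol too high, which counts as a hit.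

Now the same saddle point in other kinds of energy. Zero-point energy comes next, with a barrier in electronic energy with zero-point energy above the reactant at its lowest located minimum at ωB97M-V/def2-TZVP//B3LYP-D3(BJ)/def2-SVP in the gas phase that comes to 22.8 kcal/mol. Taken as a shift, going from electronic energy to electronic energy with zero-point energy at B3LYP-D3(BJ)/def2-SVP in the gas phase lowers the barrier, counted from the reactant at its lowest located minimum, by 1.5 kcal/mol. Enthalpy brings a barrier in enthalpy above the reactant at its lowest located minimum at ωB97M-V/def2-TZVP//B3LYP-D3(BJ)/def2-SVP in the gas phase that comes to 22.8 kcal/mol.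

The free energy of activation is the difference in free energy between the saddle point and the reactant, the quantity that enters the rate. The harmonic treatment has a barrier in free energy (harmonic, 1 atm) above the reactant at its lowest located minimum at ωB97M-V/def2-TZVP//B3LYP-D3(BJ)/def2-SVP in the gas phase that comes to 22.8 kcal/mol. As a shift, going from electronic energy to free energy (harmonic, 1 atm) at B3LYP-D3(BJ)/def2-SVP in the gas phase lowers the barrier, counted from the reactant at its lowest located minimum, by 1.6 kcal/mol. The low modes after Grimme give a barrier in free energy (low modes after Grimme, 1 atm) above the reactant at its lowest located minimum at ωB97M-V/def2-TZVP//B3LYP-D3(BJ)/def2-SVP in the gas phase that comes to 22.8 kcal/mol. Changing the standard state, the harmonic route has a barrier in free energy (harmonic, 1 M) above the reactant at its lowest located minimum at ωB97M-V/def2-TZVP//B3LYP-D3(BJ)/def2-SVP in the gas phase that comes to 22.8 kcal/mol. The Grimme route there has a barrier in free energy (low modes after Grimme, 1 M) above the reactant at its lowest located minimum at ωB97M-V/def2-TZVP//B3LYP-D3(BJ)/def2-SVP in the gas phase that comes to 22.8 kcal/mol.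

Next I keep the geometries and swap the functional and basis. The barrier in electronic energy above the reactant at its lowest located minimum in the gas phase, always with the saddle point and the minima on both sides as optimised at B3LYP-D3(BJ)/def2-SVP, comes to 22.3 kcal/mol at B3LYP-D3(BJ)/def2-SVP, 22.5 kcal/mol at B3LYP-D3(BJ)/6-31G(d), 24.0 kcal/mol at M06-2X/def2-TZVP, 26.0 kcal/mol at ωB97X-D/def2-TZVP and 24.4 kcal/mol at ωB97M-V/def2-TZVP. Taking the shifts one at a time, in electronic energy in the gas phase, the change from B3LYP-D3(BJ)/def2-SVP to B3LYP-D3(BJ)/6-31G(d)//B3LYP-D3(BJ)/def2-SVP moves the barrier, counted from the reactant at its lowest located minimum, by 0.2 kcal/mol, which counts as about the same. Next, in electronic energy in the gas phase, the change from B3LYP-D3(BJ)/def2-SVP to M06-2X/def2-TZVP//B3LYP-D3(BJ)/def2-SVP raises the barrier, counted from the reactant at its lowest located minimum, by 1.7 kcal/mol. Then, in electronic energy in the gas phase, the change from B3LYP-D3(BJ)/def2-SVP to ωB97X-D/def2-TZVP//B3LYP-D3(BJ)/def2-SVP raises the barrier, counted from the reactant at its lowest located minimum, by 3.7 kcal/mol.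

Last question: where does the step lead? The path shows a reaction energy of 5.1 kcal/mol in electronic energy between the minima at the two ends of the path at ωB97M-V/def2-TZVP//B3LYP-D3(BJ)/def2-SVP in the gas phase. The same path also shows a reaction energy of 4.4 kcal/mol in electronic energy between the minima at the two ends of the path at B3LYP-D3(BJ)/def2-SVP in the gas phase. The two sides show a reaction energy of 3.7 kcal/mol in electronic energy between the separate, relaxed molecules of the two sides at ωB97M-V/def2-TZVP//B3LYP-D3(BJ)/def2-SVP in the gas phase. The blind forecast of -3.0 kcal/mol for the reaction energy in electronic energy between the separate, relaxed molecules of the two sides at ωB97M-V/def2-TZVP//B3LYP-D3(BJ)/def2-SVP in the gas phase came out 6.7 kcal/mol too low.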